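What could a forecaster see, and what not? The structures and the bonds that change lay open to it, and no number from the calculation did. The drawn reaction is `c1cnc(-c2ccccc2)cc1-[c:1]1c(n[n:3](CC(Nc2cc(ccc2)F)=O)[cH:5]1)-c1nc(C)ccc1.[CH3:6]>>c1c(F)cccc1NC(=O)C[N:3]1N=C(c2cccc(C)n2)[C:1](c2ccnc(-c3ccccc3)c2)[C@@H:5]1[CH3:6]`. C5 sits in the five-membered ring between N3 and C1 and carries one hydrogen. C1 bears the pyridyl ring. C6 is the carbon of the methyl radical, and C5-C6 forms. In the product C5 carries the methyl group, and C1 is drawn as the radical carbon. The step is an attack of a small carbon radical at a carbon of a five-membered aromatic ring.

What should such an addition cost? The forecaster reasoned that C5 would turn from planar toward tetrahedral, and it thought the unpaired electron would move onto C1. To the forecaster the main cost was the stabilisation that the ring would give up. It expected the new bond to repay much of that cost. It also expected the product radical to be well stabilised, because the spin could spread into the pyridyl ring. The forecaster concluded that the electronic barrier should lie close to that of simple arenes. It argued that joining two species should then add a free-energy cost for lost translation and rotation. From these two parts it guessed a free-energy barrier.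

And the shape of the transition state? The forecaster expected it to be early because the driving force should be modest, a mistaken reason, since it is a large driving force that favours an early transition state. It reasoned that the cost to the ring should delay it slightly compared with addition to a simple alkene. From that picture it guessed a value for the forming bond.

Before any energy can be judged, its terms must be known. Energies are gas-phase free energy (298 K, 1 atm, low modes treated after Grimme), measured from the separated molecules. The origin of both geometries and energies is OrbMol v2, a neural network potential.

What separates the two sides of the step? The calculation arrives at a -9.3 kcal/mol reaction energy, between the separated, relaxed molecules of the two sides. How high is the climb between them? The step has a barrier of 17.6 kcal/mol. The blind guess of 18.0 kcal/mol for the barrier was 0.4 kcal/mol too high. The barrier rests on one starting conformer.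

An energy says nothing about geometry, so the lengths have to be asked for one at a time. In the ring of the substrate the computed structure shows a C5-C1 length of 1.38 Å at the reactant end and an N3-C5 distance of 1.35 Å at the path's start. The other side of this reaction carries C5-C1 of length 1.50 Å at the end of the path, an N3-C5 distance of 1.46 Å at the product end of the path and a C5-C6 distance of 1.53 Å in the path's last minimum. What, then, does the transition state itself look like? Its ring shows C5-C1 at 1.41 Å at the saddle and an N3-C5 distance of 1.37 Å in the transition structure. The bond being made there comes to a C5-C6 distance of 2.18 Å in the transition structure. The guess of 2.28 Å for C5-C6 came out 0.10 Å too long. The potential imitates ωB97M-V with def2-TZVPD. The energy of the separated reactants was raised by four tenths of a kcal/mol, a correction fitted to DFT on related steps.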